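The reactant `[H]/N=[C:6](/C)[CH:2](C)[C:4](C)=[C:1](C)C` carries an imine carbon, C6, on the saturated carbon C2. C6 bears a methyl group and the nitrogen of the imine; C2 bears one hydrogen and one methyl group. C2 is bonded in turn to C4, an alkene carbon with a methyl group, and C4 is doubly bonded to C1, which holds two methyl groups. In the product `[H]/N=[C:6](/C)[C:1](C)(C)/[C:4](C)=[CH:2]\C` the imine carbon sits on C1, now a carbon with four carbon neighbours, and the double bond lies between C4 and C2.

Setting the two drawings side by side gives the list of changes. C6-C1 forms and C2-C6 breaks. C4-C1 drops to a single bond, and C2-C4 rises to a double bond. The imidoyl group thus changes places between the two terminal carbons of a three-carbon allyl unit, and the reacting atoms C6, C2, C4 and C1 make up a ring of four atoms at the transition state. The nitrogen and every methyl group keep their bonds.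

What remains open cannot be read from drawings. How far is C6 from each of its two carbon partners at the saddle point? According to the calculation, C6-C1 at the transition state, 2.23 Å, and C2-C6, 2.21 Å, are about the same.

Distance is one gauge, bond order another; by bond order is meant the Wiberg bond order in the IAO basis, by charge the IAO charge, at B3LYP-D3(BJ)/def2-SVP on the data set's geometries. How much bonding does C6 have to either terminal carbon? The calculation gives a C6-C1 bond order of 0.29 at the transition state and a C2-C6 bond order of 0.30. The allyl unit shows a C2-C4 bond order of 1.23 and a C4-C1 bond order of 1.24. Which of the two bonds to C6 has made the greater share of its change? By the computed bond orders, at the transition state, C6-C1 is less advanced than C2-C6. Where does that place the saddle point between the two sides? According to the calculation, the transition state is central.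

How is the charge spread over C6 and its two carbon partners? The calculation puts 0.25 e on C6 at the transition state, -0.25 e on C2 and -0.06 e on C1.

The energies come next, and a convention is needed: unless something else is named, an energy here is an electronic energy at B3LYP-D3/TZVP in the gas phase, and a barrier is counted from the reactant as the data set optimised it on its own. Bond orders and charges are ours, at B3LYP-D3(BJ)/def2-SVP on the geometries of the RGD1 data set; the energies are that set's own, at B3LYP-D3/TZVP; the set assigned the saddle point to this reaction with a trained classifier, and it reports no path followed from it at a DFT level. How high is the saddle point? The calculation gives a barrier in electronic energy at B3LYP-D3/TZVP in the gas phase (above the reactant as the data set optimised it on its own) that comes to 80.4 kcal/mol. How do the two isomers compare? The calculation gives a 4.3 kcal/mol reaction energy in electronic energy at B3LYP-D3/TZVP in the gas phase (between the molecules of the two sides, each as the data set optimised it on its own). For the way back the calculation gives a 76.1 kcal/mol reverse barrier in electronic energy at B3LYP-D3/TZVP in the gas phase (above the product as the data set optimised it on its own).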